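I start with the drawing: `C/[N+:5]([O-:4])=[CH:9]/c1ccc(Cl)cc1.c1coc([C:1]#[CH:8])c1>>C[N:5]1[O:4][C:1](c2ccco2)=[CH:8][C@H:9]1c1ccc(Cl)cc1`. On one side I see a nitrone. N5 carries a methyl group and O4, and it is double-bonded to C9. C9 carries a hydrogen and a 4-chlorophenyl ring. On the other side I see an alkyne. C1 bears a furan ring and C8 bears a hydrogen. Two bonds form: C9-C8 and O4-C1. The reacting atoms close a ring of five atoms.

Now the one change. The other member is `C/[N+:5]([O-:4])=[CH:9]/C1CC1.c1coc([C:1]#[CH:8])c1>>C[N:5]1[O:4][C:1](c2ccco2)=[CH:8][C@H:9]1C1CC1`. The alkyne is the same, and the group on C9 is a cyclopropyl ring. That group sits directly on C9, an atom that gains a bond. Nothing else differs.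

The forecaster thought the flat 4-chlorophenyl ring would be conjugated with the carbon-nitrogen double bond. That conjugation would have to be partly given up as C9 bends and the ring twists at the transition state. The chlorine should improve the orbital match, but that gain should only partly offset the lost conjugation. The forecaster expected the cyclopropyl group to leave C9 freer to bend toward C8, with less conjugation to lose. It should also raise the occupied frontier orbital of the nitrone and help the interaction with the empty orbital of the alkyne. The forecaster concluded that the cyclopropyl member would have the lower barrier, and it guessed a size for the gap.

What follows is electronic energy at ωB97M-V/def2-TZVP on geometries from B3LYP-D3(BJ)/def2-SVP in the gas phase, with each barrier counted from the separated molecules, wherever nothing else is named. On the direction, the blind forecast that the cyclopropyl member would have the lower barrier holds: the barrier in electronic energy above the separated molecules at ωB97M-V/def2-TZVP//B3LYP-D3(BJ)/def2-SVP in the gas phase for the cyclopropyl member, 13.5 kcal/mol, is lower than that for the 4-chlorophenyl member, 15.2 kcal/mol. The blind forecast of 1.5 kcal/mol for the gap by which the cyclopropyl member would lie below the other, both barriers taken in electronic energy above the separated molecules at ωB97M-V/def2-TZVP//B3LYP-D3(BJ)/def2-SVP in the gas phase, came out 0.2 kcal/mol too small, which counts as a hit.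

I write the difference down once more on its own. The barrier in electronic energy above the separated molecules at ωB97M-V/def2-TZVP//B3LYP-D3(BJ)/def2-SVP in the gas phase of the 4-chlorophenyl member lies 1.7 kcal/mol above that of the cyclopropyl member. A second look at the same pair: the barrier in electronic energy above the separated molecules at B3LYP-D3(BJ)/def2-SVP in the gas phase for the cyclopropyl member, 8.4 kcal/mol, is lower than that for the 4-chlorophenyl member, 11.0 kcal/mol.

Now I go to the transition states. The group sits on C9. The bond to ask about next is C9-C8, and I read O4-C1 beside it. The 4-chlorophenyl member shows lengths of 2.12 Å for C9-C8 and 2.19 Å for O4-C1 at the transition state of the 4-chlorophenyl member. The cyclopropyl member shows lengths of 2.13 Å for C9-C8 and 2.27 Å for O4-C1 at the transition state of the cyclopropyl member.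

The bond orders are of Wiberg's kind, in the IAO basis, at B3LYP-D3(BJ)/def2-SVP. The two members are about the same in the C9-C8 distance, the share of its change in bond order that C9-C8 has made and the share of its change in bond order that O4-C1 has made, all at the transition state. I turn to the other forming bond, O4-C1. O4-C1 at the transition state of the 4-chlorophenyl member, 2.19 Å, is shorter than that bond at the transition state of the cyclopropyl member, 2.27 Å.

Where on the path does each saddle point sit? The transition state is early in both members. And where does each step end? The reaction energy in electronic energy between the separate, relaxed molecules of the two sides at ωB97M-V/def2-TZVP//B3LYP-D3(BJ)/def2-SVP in the gas phase for the cyclopropyl member, -52.1 kcal/mol, is lower than that for the 4-chlorophenyl member, -48.3 kcal/mol.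

Does the O4-C1 distance at the transition state go along with the barrier here?

In this pair the lower barrier in electronic energy above the separated molecules at ωB97M-V/def2-TZVP//B3LYP-D3(BJ)/def2-SVP in the gas phase goes with the longer O4-C1 distance at the transition state.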